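Exam question: starting from the two molecules in the scheme, which bonds change, how high is the barrier, and where on the path does the transition state lie? The reaction as drawn is `C[CH:1]=[N+:2]=[N-:9].Brc1ccc(C[C:5]#[CH:7])cc1>>C[C@H:1]1[N:2]=[N:9][C:5](Cc2ccc(Br)cc2)=[CH:7]1`.

At the reactant end stand two separate molecules. One of them, `C[CH:1]=[N+:2]=[N-:9]`, is the diazo compound. Its chain runs C1, N2, N9, with a double bond between C1 and N2 and another between N2 and N9. N2 carries the formal positive charge and N9 the formal negative charge. C1 bears a methyl group and one hydrogen. The other molecule, `Brc1ccc(C[C:5]#[CH:7])cc1`, is the alkyne. Its triple bond joins C5 and C7. C7 bears one hydrogen; C5 bears a methylene group, and that group leads to a benzene ring with a bromine atom opposite the point of attachment.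

The drawing of the product, `C[C@H:1]1[N:2]=[N:9][C:5](Cc2ccc(Br)cc2)=[CH:7]1`, tells which atoms must link up. Two bonds form: C1-C7 and N9-C5. The product holds a five-membered ring. Its members, in order around the ring, are C1, N2, N9, C5 and C7. In it, C1-N2 drops to a single bond. C7-C5, drawn as a triple bond in the alkyne, is drawn as a double bond in the ring. The methyl group stays on C1 and the methylene group stays on C5, now outside the ring. The bromine-bearing ring stands as drawn on both sides of the arrow.

The step drawn here, read from left to right, is a 1,3-dipolar cycloaddition of a diazo compound to an alkyne.

Now to the path itself. Unless something else is named, an energy here is an electronic energy at B3LYP-D3(BJ)/def2-SVP in the gas phase and a barrier is counted from the complex of the two partners. The bond orders are of Wiberg's kind, in the IAO basis and the charges are IAO charges.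

The atoms to look at are C1 and C7, and N9 and C5: 2% of the way along the stretch of the path in which the bonds change, the electronic energy at B3LYP-D3(BJ)/def2-SVP in the gas phase lies 8.8 kcal/mol above the complex of the two partners; C1-C7 measures 2.58 Å (bond order 0.07), N9-C5 measures 2.64 Å (0.05).

How high is the barrier? The calculation gives a barrier that comes to 14.9 kcal/mol in electronic energy above the complex of the two partners at B3LYP-D3(BJ)/def2-SVP in the gas phase. Beside it stands a barrier that comes to 17.0 kcal/mol in electronic energy above the complex of the two partners at ωB97M-V/def2-TZVP//B3LYP-D3(BJ)/def2-SVP in the gas phase.

Where does the transition state lie? The transition state is reached at 29% of the stretch of the path in which the bonds change.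

How far have the two forming bonds changed at the transition state? At the transition state the two forming bonds stand, on average, at 25% of their change in bond order; under 40% counts as early and over 60% as late, so it is early; the per cent of the stretch measures something else, the place on the way. The path runs in one stage.

The next place to look is again at C1-C7 and N9-C5: 73% of the way along the stretch of the path in which the bonds change, the electronic energy at B3LYP-D3(BJ)/def2-SVP in the gas phase lies 17.5 kcal/mol below the complex of the two partners; C1-C7 measures 1.66 Å (bond order 0.91), N9-C5 measures 1.94 Å (0.72).

From the point at 73% of that stretch the energy has 36.1 kcal/mol yet to fall to the minimum at the product end of the path. The calculation finds a reaction energy that comes to -53.6 kcal/mol in electronic energy between the minima at the two ends of the path at B3LYP-D3(BJ)/def2-SVP in the gas phase.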